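Two bonds have to change in `C[Si](C)(C)C[SiH2:8][C:6](C)=[O:4]>>C[Si](C)(C)C[SiH2:8][O:4][C:6]C`: Si8-O4 forms and Si8-C6 breaks. As drawn, from left to right, this step is a 1,2-shift of silicon from carbon to oxygen in an acylsilane. The reactant, `C[Si](C)(C)C[SiH2:8][C:6](C)=[O:4]`, has a carbonyl carbon, C6, double-bonded to O4 and bearing a methyl group, with Si8 as its third neighbour. Si8 carries two hydrogens and a methylene carbon, and that methylene carbon bears a trimethylsilyl group. The product, `C[Si](C)(C)C[SiH2:8][O:4][C:6]C`, is a neutral carbene: C6 is drawn with two neighbours, its methyl group and O4, and it carries no hydrogen. O4 has one neighbour on the reactant side and two on the product side, where it stands as the oxygen bridge between C6 and Si8. C6-O4 drops to a single bond. The comparison is of electronic energies in the gas phase; both levels are run on one set of geometries, from B3LYP-D3(BJ)/def2-SVP; each reaction energy is taken between the reactant and the product, each at its lowest located minimum. This step's reaction energy reads 25.1 kcal/mol at M06-2X/def2-TZVP and 25.7 kcal/mol at ωB97M-V/def2-TZVP, a shift of +0.6 kcal/mol. Among the 105 steps counted for this class, the same change of level shifts the reaction energy by +0.6 kcal/mol in the median, by +0.3 kcal/mol to +0.8 kcal/mol in eight of ten; this step, one of those counted, lies inside that span. For a further step in this class, the estimate of the reaction energy at ωB97M-V/def2-TZVP is the value at M06-2X/def2-TZVP plus 0.6 kcal/mol, allowing 0.3 kcal/mol (how far the span above reaches from its median); it is the shift's spread that the margin measures: how near either level comes to the true value is another matter. On this step 25.1 kcal/mol plus 0.6 kcal/mol gives 25.7 kcal/mol, which is the value computed at ωB97M-V/def2-TZVP to the tenth.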